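The forecaster thought first of a four-centre addition across a very short tether, and it reasoned that the tether would decide the character of the step. The structures themselves say this much. In the reactant `C/[C:1](O)=[C:7](\C)N[C:9](N)=[O:3]` the carbon-carbon double bond joins C1, which bears a hydroxyl and a methyl group, to C7, which bears a methyl group and the nitrogen of the urea unit. That same nitrogen is bonded to C9, the carbonyl carbon, which carries O3 and an amino group. In the product `C[C:1]1(O)[O:3][C:9]2(N)N[C:7]21C` two new bonds are drawn. C9-C7 forms and closes a three-membered ring through the nitrogen. C1-O3 forms and closes a four-membered ring made of C1, O3, C9 and C7. The two rings share the new carbon-carbon bond. C1-C7 drops to a single bond, and C9-O3 drops to a single bond.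

The forecaster reasoned that a bicyclic product built from two small fused rings should lie high above the open reactant. It concluded that the transition state should therefore look like the product. The forecaster argued that a thermal suprafacial addition of two pi bonds would be orbital-forbidden, and that this alone should demand a high barrier. It expected the one-atom tether to force both pi systems to pucker before either bond could form, which should add to the cost. The forecaster pictured C7 as the nucleophilic end of the alkene and C9 as the electrophilic carbonyl carbon. It therefore expected the carbon-carbon contact to be the tighter of the two at the saddle point, while the carbon-oxygen contact should be the wider one. With a product-like saddle in mind, the forecaster thought that both forming bonds should already be fairly close.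

The geometry comes before the energy. The calculation locates a saddle point whose reacting atoms form a ring of four, with a single imaginary frequency of 801i cm-1. For the carbon-carbon contact the calculation gives a C9-C7 distance of 1.73 Å at the transition state, against a C9-C7 distance of 1.50 Å at the product end of the path. On this distance: the blind forecast of 2.00 Å for C9-C7 at the transition state was 0.27 Å too long. For the carbon-oxygen contact the calculation gives a C1-O3 distance of 2.00 Å, against a C1-O3 distance of 1.46 Å at the product end of the path. On this distance: the blind forecast of 2.10 Å for C1-O3 at the transition state was 0.10 Å too long, which counts as a hit.

How far have the bonds come at that point? A convention is needed here: by bond order is meant the Wiberg bond order in the IAO basis, by charge the IAO charge, at B3LYP-D3(BJ)/def2-SVP. By this measure, C9-C7 has made 56% of its change in bond order at the transition state, and C1-O3 has made 38% of its change in bond order. The calculation further finds that the two forming bonds have made 47% of their change in bond order on average, and it gives a synchronicity of 0.81 at the transition state. The two bonds of the former pi systems stand at a bond order of 1.13 for C1-C7 at the transition state and a bond order of 1.18 for C9-O3. As for the course of the reaction, the path runs in one stage. On the position of the saddle point: the blind forecast that the transition state would be late does not hold: the saddle point is central.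

What remains is the height of the path. For what follows, energies are given in electronic energy at M06-2X/def2-TZVP//B3LYP-D3(BJ)/def2-SVP in the gas phase, unless something else is named, and a barrier is counted from the minimum at the reactant end of the path. Across the step the calculation gives a reaction energy of 48.6 kcal/mol in electronic energy between the minima at the two ends of the path at M06-2X/def2-TZVP//B3LYP-D3(BJ)/def2-SVP in the gas phase. The climb to the saddle point comes out as a barrier of 81.0 kcal/mol in electronic energy above the minimum at the reactant end of the path at M06-2X/def2-TZVP//B3LYP-D3(BJ)/def2-SVP in the gas phase. On the barrier: the blind forecast of 46.0 kcal/mol for the barrier in electronic energy above the minimum at the reactant end of the path at M06-2X/def2-TZVP//B3LYP-D3(BJ)/def2-SVP in the gas phase was 35.0 kcal/mol too low.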